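`c1cncc([C:1]([CH:2]=[C:3]=[O:4])=[O:10])c1.CO[C:9]#[CH:8]`

I start with what is drawn. C1 carries the pyridine ring and the carbonyl oxygen O10. C1 is joined to C2, and C2 to the ketene carbon C3, which holds O4. On the other molecule the methoxy group sits on C9, and C8 bears a hydrogen. I write the step down: `c1cncc([C:1]([CH:2]=[C:3]=[O:4])=[O:10])c1.CO[C:9]#[CH:8]>>CO[c:9]1[o:10][c:1](-c2cccnc2)[cH:2][c:3](=[O:4])[cH:8]1`. The step drawn here, read from left to right, is a [4+2] cycloaddition of an alpha-oxoketene with an alkyne to a 4H-pyran-4-one. Now I commit to the bonds. O10-C9 forms. C3-C8 forms. The product holds a six-membered ring.

How high is the climb? The forecaster expected the methoxy group to make C8 the nucleophilic end of the alkyne. It reasoned that O4 would make C3 strongly electrophilic. The forecaster argued that this polarity match should keep the barrier low for a cycloaddition. How far down does the step lead? The forecaster reasoned that a high-energy cumulene and an alkyne would trade pi bonds for two new sigma bonds. It judged that the step should be very exothermic.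

Now I need numbers, so I fix my terms. Unless something else is named, an energy here is an electronic energy at ωB97M-V/def2-TZVP on geometries from B3LYP-D3(BJ)/def2-SVP in the gas phase, and a barrier is counted from the separated molecules. The calculation gives a 9.8 kcal/mol barrier in electronic energy above the separated molecules at ωB97M-V/def2-TZVP//B3LYP-D3(BJ)/def2-SVP in the gas phase. On that height, the blind forecast of 15.0 kcal/mol for the barrier in electronic energy above the separated molecules at ωB97M-V/def2-TZVP//B3LYP-D3(BJ)/def2-SVP in the gas phase came out 5.2 kcal/mol too high.

Next I ask where the count begins. A second count gives a 13.5 kcal/mol barrier in electronic energy above the complex of the two partners at ωB97M-V/def2-TZVP//B3LYP-D3(BJ)/def2-SVP in the gas phase.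

I put the same question to the level that made the geometries. Counted from the complex of the two partners the barrier in electronic energy at B3LYP-D3(BJ)/def2-SVP in the gas phase is 5.7 kcal/mol higher than counted from the separated molecules. Keep basis-set superposition in mind: with a double-zeta basis, partners that sit close use each other's basis functions, so the complex and the saddle point both come out a few kcal/mol too low relative to the separated molecules.

Now I keep the structures and change the method. On the geometries optimised at B3LYP-D3(BJ)/def2-SVP, the saddle point's and those of the minima on both sides, the barrier in electronic energy above the separated molecules in the gas phase comes to 3.0 kcal/mol at B3LYP-D3(BJ)/def2-SVP, 10.1 kcal/mol at M06-2X/def2-TZVP, 9.3 kcal/mol at ωB97X-D/6-311+G(d,p) and 9.8 kcal/mol at ωB97M-V/def2-TZVP. I take the shifts one at a time. Set against B3LYP-D3(BJ)/def2-SVP, M06-2X/def2-TZVP//B3LYP-D3(BJ)/def2-SVP raises the barrier, counted from the separated molecules, by 7.1 kcal/mol, both in electronic energy in the gas phase. Set against B3LYP-D3(BJ)/def2-SVP, ωB97X-D/6-311+G(d,p)//B3LYP-D3(BJ)/def2-SVP raises the barrier, counted from the separated molecules, by 6.3 kcal/mol, both in electronic energy in the gas phase.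

That leaves the end of the step. The path closes with a -64.6 kcal/mol reaction energy in electronic energy between the minima at the two ends of the path at ωB97M-V/def2-TZVP//B3LYP-D3(BJ)/def2-SVP in the gas phase. I also note a -68.3 kcal/mol reaction energy in electronic energy between the minima at the two ends of the path at B3LYP-D3(BJ)/def2-SVP in the gas phase. I write down a -70.1 kcal/mol reaction energy in electronic energy between the separate, relaxed molecules of the two sides at ωB97M-V/def2-TZVP//B3LYP-D3(BJ)/def2-SVP in the gas phase. The blind forecast of -55.0 kcal/mol for the reaction energy in electronic energy between the separate, relaxed molecules of the two sides at ωB97M-V/def2-TZVP//B3LYP-D3(BJ)/def2-SVP in the gas phase came out 15.1 kcal/mol too high.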